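`C[CH:7]=[CH2:8].O=[CH:5][NH:4]O`

The ring of atoms in which the bonds change, at the saddle point of this reaction, holds four atoms, C7, C8, N4 and C5: `C[CH:7]=[CH2:8].O=[CH:5][NH:4]O>>C[C@@H:7]([CH:5]=O)[CH2:8][NH:4]O`. A carbon-carbon bond forms, a carbon-nitrogen bond forms, a carbon-nitrogen bond breaks and a carbon-carbon double bond becomes a single bond: this step and the other members of its class, steps that start from two molecules, taken from a public data set and computed anew, share this pattern of bonds. Of a structure only the changing bonds, and which of them have an atom in common, decide on membership; 10 non-hydrogen atoms is the largest member's size. What do you have on the left? `[CH2:8]=[CH:7]C` is propene: C7 bears the methyl group and one hydrogen, C8 is the methylene end, and C7-C8 is the double bond. Its partner, `O=[CH:5][NH:4]O`, is formamide with a hydroxy group on nitrogen: C5 bears the carbonyl oxygen and one hydrogen, and N4 bears the hydroxy group and one hydrogen. N4-C5 is the amide bond between those two atoms. Which bonds change, then? C7-C5 forms, C8-N4 forms, N4-C5 breaks, and C7-C8 drops to a single bond. What is new in the product, `C[C@@H:7]([CH:5]=O)[CH2:8][NH:4]O`? C7 now bears the formyl group, whose carbon is C5, along with its methyl group, its hydrogen and C8, and you can see that it is a stereocentre, drawn with one configuration. C8 is a methylene link between C7 and N4. C5 is an aldehyde carbon, and N4 is a nitrogen bearing C8, the hydroxy group and one hydrogen. Measured from the separated molecules, the two barriers share one level, B3LYP-D3(BJ)/def2-SVP in the gas phase, which also gave geometries and harmonic frequencies; in this class two molecules meet at the saddle point. A barrier with zero-point energy is the electronic barrier plus the change in the energy that vibrations retain at absolute zero. With zero-point energy the barrier of this step reads 47.1 kcal/mol, in electronic energy 45.2 kcal/mol: they differ by the correction, +1.9 kcal/mol. 210 steps counted for the class: a median correction of +1.1 kcal/mol, four in five between +0.3 kcal/mol and +1.9 kcal/mol; this step's correction lies at the upper end of that range. To estimate a further step of this class, add 1.1 kcal/mol to its electronic barrier and expect to be within 0.8 kcal/mol, as for at least four in five counted steps. On this step the rule predicts 46.3 kcal/mol, the calculation finds 47.1 kcal/mol, 0.8 kcal/mol away, inside the margin.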